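`O=[S:1]1(=O)[CH2:3][CH:4]=[CH:2][CH:8]=[C:7](c2ccoc2)[CH2:5]1`

At the reactant end of the path the molecule is a seven-membered ring that holds one sulfur atom, S1, and six carbon atoms. The reaction as drawn is `O=[S:1]1(=O)[CH2:3][CH:4]=[CH:2][CH:8]=[C:7](c2ccoc2)[CH2:5]1>>O=[S:1]=O.c1cc([C:7](/[CH:8]=[CH:2]\[CH:4]=[CH2:3])=[CH2:5])co1`. The step drawn here, read from left to right, is a cheletropic loss of sulfur dioxide from a 2,7-dihydrothiepine 1,1-dioxide to a hexa-1,3,5-triene whose middle double bond is cis along the chain. Going round the ring from S1, the atoms are C3, C4, C2, C8, C7 and C5, and C5 closes the ring back to S1. S1 carries two oxygen atoms, and C3 and C5 are methylene carbons. The ring has two carbon-carbon double bonds, between C4 and C2 and between C8 and C7. C7 bears a furan ring, and the bonds of that furan ring are drawn alike on both sides of the arrow. C5 is attached to C7, whereas C3 is attached to C4, which bears a hydrogen atom and no further group, so the two carbons on S1 have different neighbours. Two bonds break, C3-S1 and C5-S1, and S1 leaves with its two oxygen atoms as sulfur dioxide. The six remaining carbons of the ring form an open chain, C3, C4, C2, C8, C7, C5. In that chain C3-C4, C2-C8 and C7-C5 rise to double bonds, and C4-C2 and C8-C7 drop to single bonds.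

For the numbers along the path, the level is B3LYP-D3(BJ)/def2-SVP in the gas phase and the energies are given in electronic energy, unless something else is named; a barrier is counted from the minimum at the reactant end of the path. Throughout, by bond order is meant the Wiberg bond order in the IAO basis. The bonds to look at are the two on S1, C3-S1 and C5-S1. At 1% of the stretch of the path in which the bonds change the electronic energy at B3LYP-D3(BJ)/def2-SVP in the gas phase is 5.2 kcal/mol above the minimum at the reactant end of the path, with C3-S1 at 1.95 Å (bond order 0.66), C5-S1 at 1.84 Å (0.72).

Where does the transition state lie on the way, and how high is it? The transition state lies at 50% of the stretch of the path in which the bonds change, with a barrier of 19.8 kcal/mol in electronic energy above the minimum at the reactant end of the path at B3LYP-D3(BJ)/def2-SVP in the gas phase. The calculation also gives a barrier of 36.7 kcal/mol in electronic energy above the minimum at the reactant end of the path at ωB97M-V/def2-TZVP//B3LYP-D3(BJ)/def2-SVP in the gas phase. How far have the bond changes come at the transition state? Judged by how far the bond changes have come at the transition state, 60% on average (under 40% early, over 60% late), the transition state is central; the per cent of the stretch says where it lies on the way, which is another measure. Do C3-S1 and C5-S1 break together, or does one go ahead of the other? Along the path C3-S1 changes before C5-S1. In numbers, C3-S1 is half changed at 34% of the stretch of the path in which the bonds change, and C5-S1 is half changed at 54% of that stretch. The path runs in one stage.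

The atoms to look at next are again S1, C3 and C5. At 75% of the stretch of the path in which the bonds change the electronic energy at B3LYP-D3(BJ)/def2-SVP in the gas phase is 16.6 kcal/mol above the minimum at the reactant end of the path, with C3-S1 at 2.80 Å (bond order 0.05), C5-S1 at 2.45 Å (0.19). At 75% of that stretch the path is not yet at its end: the energy there lies 5.5 kcal/mol above the minimum at the product end of the path. The step has a reaction energy of 11.1 kcal/mol in electronic energy between the minima at the two ends of the path at B3LYP-D3(BJ)/def2-SVP in the gas phase. With the geometries unchanged, a better level, ωB97M-V/def2-TZVP, gives this step a reaction energy of +21.6 kcal/mol.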